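Reading the drawing first: `COC(=O)[CH:1]=[N+:6]=[N-:9].Clc1cccc(C[C:7]#[CH:8])c1>>COC(=O)[C@H:1]1[N:6]=[N:9][C:7](Cc2cccc(Cl)c2)=[CH:8]1`. C1 carries the ester group and one hydrogen and is bonded to N6, and N9 sits at the end of that chain. C7 carries a methylene group joined to the chlorinated benzene ring, and C8 carries one hydrogen. Two bonds form, C1-C8 and N9-C7, and they close a ring of five atoms: C1, N6, N9, C7, C8. C1-N6 drops to a single bond, and C7-C8 drops from a triple to a double bond. As drawn, from left to right, this step is a 1,3-dipolar cycloaddition of a diazo compound to an alkyne.

The forecaster reasoned that the ester group would make the diazo carbon less nucleophilic and the step somewhat slower. The forecaster judged the alkyne an unactivated partner, since its chloroarene would be remote from the reacting carbons. It thought both partners ordinary and expected a barrier in the usual range for such a pair. It also expected the s-trans ester to carry a cost against the alternative arrangement. It reasoned that the step would trade pi bonds for new single bonds, so the reaction should run downhill. It expected part of that gain to be lost, because the diazo ester would give up its stabilizing conjugation.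

Energies next. Unless something else is named, barriers are counted from the separated molecules and given in electronic energy, in the gas phase, at ωB97M-V/def2-TZVP//B3LYP-D3(BJ)/def2-SVP. For the s-trans saddle point the calculation has a barrier that comes to 17.4 kcal/mol in electronic energy above the separated molecules at ωB97M-V/def2-TZVP//B3LYP-D3(BJ)/def2-SVP in the gas phase. The blind forecast of 18.0 kcal/mol for the barrier in electronic energy above the separated molecules at ωB97M-V/def2-TZVP//B3LYP-D3(BJ)/def2-SVP in the gas phase was 0.6 kcal/mol too high, which counts as a hit.

That is bare electronic energy, and the other kinds of energy stand beside it. Zero-point energy brings a barrier that comes to 18.5 kcal/mol in electronic energy with zero-point energy above the separated molecules at ωB97M-V/def2-TZVP//B3LYP-D3(BJ)/def2-SVP in the gas phase. Enthalpy shows a barrier that comes to 18.0 kcal/mol in enthalpy above the separated molecules at ωB97M-V/def2-TZVP//B3LYP-D3(BJ)/def2-SVP in the gas phase. Free energy in the harmonic treatment shows a barrier that comes to 32.7 kcal/mol in free energy (harmonic, 1 atm) above the separated molecules at ωB97M-V/def2-TZVP//B3LYP-D3(BJ)/def2-SVP in the gas phase. The low-mode treatment after Grimme gives each vibration an entropy between that of a harmonic oscillator and that of a free rotor, closer to the rotor the softer the vibration, while zero-point energy and enthalpy stay harmonic. With those low modes the calculation arrives at a barrier that comes to 33.3 kcal/mol in free energy (low modes after Grimme, 1 atm) above the separated molecules at ωB97M-V/def2-TZVP//B3LYP-D3(BJ)/def2-SVP in the gas phase. The standard state is the last thing to vary here: the harmonic treatment has a barrier that comes to 30.8 kcal/mol in free energy (harmonic, 1 M) above the separated molecules at ωB97M-V/def2-TZVP//B3LYP-D3(BJ)/def2-SVP in the gas phase, and the low-mode treatment has a barrier that comes to 31.4 kcal/mol in free energy (low modes after Grimme, 1 M) above the separated molecules at ωB97M-V/def2-TZVP//B3LYP-D3(BJ)/def2-SVP in the gas phase.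

Where does the climb begin? From the complex the calculation reports a barrier that comes to 23.4 kcal/mol in electronic energy above the complex of the two partners at ωB97M-V/def2-TZVP//B3LYP-D3(BJ)/def2-SVP in the gas phase. For free energy with Grimme's low modes, the same zero has a barrier that comes to 25.3 kcal/mol in free energy (low modes after Grimme, 1 atm) above the complex of the two partners at ωB97M-V/def2-TZVP//B3LYP-D3(BJ)/def2-SVP in the gas phase. Counted from the complex of the two partners the barrier in electronic energy at B3LYP-D3(BJ)/def2-SVP in the gas phase is 9.5 kcal/mol higher than counted from the separated molecules. Keep basis-set superposition in mind: with a double-zeta basis, partners that sit close use each other's basis functions, so the complex and the saddle point both come out a few kcal/mol too low relative to the separated molecules.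

Where the step leads is the last question. The path ends with a reaction energy that comes to -39.8 kcal/mol in electronic energy between the minima at the two ends of the path at B3LYP-D3(BJ)/def2-SVP in the gas phase. The same ends also show a reaction energy that comes to -43.8 kcal/mol in electronic energy between the minima at the two ends of the path at ωB97M-V/def2-TZVP//B3LYP-D3(BJ)/def2-SVP in the gas phase. The two sides show a reaction energy that comes to -49.9 kcal/mol in electronic energy between the separate, relaxed molecules of the two sides at ωB97M-V/def2-TZVP//B3LYP-D3(BJ)/def2-SVP in the gas phase. The blind forecast of -41.0 kcal/mol for the reaction energy in electronic energy between the separate, relaxed molecules of the two sides at ωB97M-V/def2-TZVP//B3LYP-D3(BJ)/def2-SVP in the gas phase was 8.9 kcal/mol too high.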